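In the pyrone `O=c1o[cH:8][cH:9][cH:6][cH:4]1`, C8 sits on the ring oxygen and C4 sits next to the carbonyl carbon, while C9 and C6 lie between them and carry only hydrogen. In the alkene `C/[CH:3]=[CH:2]/C(F)(F)F`, C3 carries the methyl group and C2 carries the trifluoromethyl group.

The step as drawn is `O=c1o[cH:8][cH:9][cH:6][cH:4]1.C/[CH:3]=[CH:2]/C(F)(F)F>>C[C@H:3]1[C@H:4]2C(=O)O[C@H:8]([CH:9]=[CH:6]2)[C@@H:2]1C(F)(F)F`. The step drawn here, read from left to right, is a Diels-Alder reaction of a 2-pyrone with an alkene.

Two bonds form, C4-C3 and C8-C2. C3-C2, C4-C6 and C8-C9 drop to single bonds, and C6-C9 rises to a double bond.

What should one look for in these structures? The forecaster reasoned, mistakenly, that C8 would carry more electron density than C4, when in this pyrone C4 is the more electron-rich end. It reasoned that the trifluoromethyl group would make C2 the electrophilic end of the alkene and C3 the more nucleophilic end, which is probably mistaken too, as this group usually makes the far carbon, here C3, the electrophilic end. Matching these ends as the forecaster assigned them, C8-C2 should change before C4-C3. The forecaster judged the trifluoromethyl group too weak an activator to break the path apart, so a single stage should carry the whole change.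

The forecaster expected the pyrone ring to give up its stabilization in the step. The alkene should also be a sluggish partner. The forecaster pictured a central transition state. It reasoned that a reaction of this type should sit neither early nor late.

The energies and bond orders need their terms. Unless something else is named, barriers are counted from the complex of the two partners and given in electronic energy, in the gas phase, at B3LYP-D3(BJ)/def2-SVP. Bond orders are Wiberg bond orders in the IAO basis and charges are IAO charges.

Where do C4, C3, C8 and C2 stand near the start of the stretch? 1% into the stretch of the path in which the bonds change, the electronic energy at B3LYP-D3(BJ)/def2-SVP in the gas phase stands at 10.3 kcal/mol above the complex of the two partners; C4-C3 is 2.76 Å long (bond order 0.05), C8-C2 is 2.63 Å long (0.05).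

How high is the barrier? The calculation gives a barrier of 25.6 kcal/mol above the complex of the two partners, in electronic energy at ωB97M-V/def2-TZVP//B3LYP-D3(BJ)/def2-SVP in the gas phase. Beside it stands a barrier of 23.1 kcal/mol above the complex of the two partners, in electronic energy at B3LYP-D3(BJ)/def2-SVP in the gas phase. The blind forecast of 22.0 kcal/mol for the barrier in electronic energy above the complex of the two partners at B3LYP-D3(BJ)/def2-SVP in the gas phase came out 1.1 kcal/mol too low, which counts as a hit.

Where does the transition state lie? 48% of the stretch of the path in which the bonds change lies before the transition state. The blind forecast that the transition state would be central does not hold: judged by how far the bond changes have come, the transition state is early.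

As for the shape of the path, the forecast that the path would run in one stage holds: the path runs in one stage.

How far along the stretch do C4-C3 and C8-C2 reach the middle of their change? C4-C3 has made half of its change by 57% of the stretch of the path in which the bonds change; C8-C2 has made half of its change by 53% of that stretch. The blind forecast that C8-C2 would change before C4-C3 along the path has the numbers leaning for it: they put C8-C2 ahead, though not by enough on every measure for a firm call.

Further on, the atoms to watch are again C4, C3, C8 and C2. 77% into the stretch of the path in which the bonds change, the electronic energy at B3LYP-D3(BJ)/def2-SVP in the gas phase stands at 9.4 kcal/mol above the complex of the two partners; C4-C3 is 2.00 Å long (bond order 0.71), C8-C2 is 1.79 Å long (0.81).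

From the point at 77% of that stretch the energy has 27.8 kcal/mol yet to fall to the minimum at the product end of the path. Next comes a -18.4 kcal/mol reaction energy between the minima at the two ends of the path, in electronic energy at B3LYP-D3(BJ)/def2-SVP in the gas phase.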